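Which bonds change in `O=[C:5]1[CH:2]=[C:3](c2ccccc2)[C@H:6]1c1ccncc1>>O=[C:5]=[CH:2]/[C:3](c1ccccc1)=[CH:6]\c1ccncc1`, where does the transition state lie, and how high is the barrier?

The reactant is a four-membered ring that holds a ketone carbonyl. The ring atoms are C5, C2, C3 and C6. C5 carries the carbonyl oxygen and is bonded to C2 and C6. C2 bears one hydrogen and is drawn with a double bond to C3. C3 bears the phenyl ring. C6, the saturated ring carbon, bears one hydrogen and the pyridyl ring. Both aryl rings stay on their carbons on the two sides of the arrow, and the oxygen stays on C5.

Reading across the arrow, C5-C6 breaks. C5-C2 rises to a double bond and C3-C6 rises to a double bond, while C2-C3 drops to a single bond. The step drawn here, read from left to right, is an electrocyclic ring opening of a cyclobutenone to a vinylketene.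

From these structures the forecaster reasoned that the phenyl and pyridyl groups would extend conjugation and stabilise the transition state, and it guessed a figure for the barrier. The forecaster expected the opening to release energy, and it concluded that the transition state should be early. The forecaster pictured the cleavage of the ring bond and the shift of the double bonds as one event, and it concluded that the path should run in one stage.

To set the terms, what follows is electronic energy at B3LYP-D3(BJ)/def2-SVP in the gas phase wherever nothing else is named, with each barrier counted from the minimum at the reactant end of the path. By bond order is meant the Wiberg bond order in the IAO basis, by charge the IAO charge.

The bond to watch along the path is C5-C6, and at 3% of the stretch of the path in which the bonds change the electronic energy at B3LYP-D3(BJ)/def2-SVP in the gas phase is 9.3 kcal/mol above the minimum at the reactant end of the path, with C5-C6 at 1.67 Å (bond order 0.81). Where on the stretch is the change in C5-C6 at its midpoint? C5-C6 is half changed at 47% of the stretch of the path in which the bonds change.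

Where does the transition state lie? The transition state comes at 56% of that stretch. The blind forecast that the transition state would be early does not hold: judged by how far the bond change has come at the transition state, 62% (under 40% early, over 60% late), the transition state is late; the per cent of the stretch says where it lies on the way, which is another measure.

How high is the barrier? The calculation gives a 27.5 kcal/mol barrier in electronic energy above the minimum at the reactant end of the path at ωB97M-V/def2-TZVP//B3LYP-D3(BJ)/def2-SVP in the gas phase. Beside it stands a 23.7 kcal/mol barrier in electronic energy above the minimum at the reactant end of the path at B3LYP-D3(BJ)/def2-SVP in the gas phase. The blind forecast of 27.0 kcal/mol for the barrier in electronic energy above the minimum at the reactant end of the path at B3LYP-D3(BJ)/def2-SVP in the gas phase lies 3.3 kcal/mol over the calculated value.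

As for the shape of the path, the blind forecast that the path would run in one stage holds: the path has a single stage.

Back to C5-C6: at 96% of the stretch of the path in which the bonds change the electronic energy at B3LYP-D3(BJ)/def2-SVP in the gas phase is 16.0 kcal/mol above the minimum at the reactant end of the path, with C5-C6 at 2.52 Å (bond order 0.10). The point at 96% of that stretch is not the path's end: its energy stands 15.7 kcal/mol above the minimum at the product end of the path. Overall the step has a reaction energy of 0.3 kcal/mol in electronic energy between the minima at the two ends of the path at B3LYP-D3(BJ)/def2-SVP in the gas phase.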